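I start with the drawing. The dipole is `C=[N+](C)[N-]C(=O)CC`, and the cyanomethyl member pairs it with `C=CCC#N`. The whole step reads `CCC(=O)[N-:6][N+:8](C)=[CH2:5].N#CC[CH:1]=[CH2:7]>>CCC(=O)[N:6]1[N:8](C)[CH2:5][CH2:7][C@H:1]1CC#N`. The methoxycarbonyl member takes `[CH2:7]=[CH:1]C(=O)OC` as its alkene. The dipole is the same in both. I read the reacting atoms off the labels. C5 is the methylene end of the dipole, bonded to N8. N6 carries the negative formal charge and the acyl group. C7 is the methylene end of the alkene, and C1 is its substituted end. So C5-C7 forms and N6-C1 forms, and those are two new bonds. C5-N8 drops to a single bond, and so does C7-C1. The product as drawn holds a five-membered ring with two adjacent nitrogens.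

Now the one change. The varied group stands on C1, an atom that gains a bond. In the cyanomethyl member a saturated carbon separates the cyano group from C1. In the methoxycarbonyl member the carbonyl carbon is bonded directly to C1.

The forecaster reasoned that a cyano group behind a saturated carbon would withdraw only inductively. It reasoned that this alkene should stay close to a simple terminal olefin. The forecaster expected the ester carbonyl to conjugate with the double bond and to lower the accepting orbital of the alkene. It reasoned that charge transfer should then stabilize that transition state. The forecaster concluded that the methoxycarbonyl member would have the lower barrier, and it guessed the width of the gap.

Unless something else is named, an energy here is an electronic energy at ωB97M-V/def2-TZVP on geometries from B3LYP-D3(BJ)/def2-SVP in the gas phase and a barrier is counted from the separated molecules. Each member's transition state is the endo one; the exo paths are not compared here. The blind forecast that the methoxycarbonyl member would have the lower barrier holds: the barrier in electronic energy above the separated molecules at ωB97M-V/def2-TZVP//B3LYP-D3(BJ)/def2-SVP in the gas phase for the cyanomethyl member, 11.3 kcal/mol, is higher than that for the methoxycarbonyl member, 7.7 kcal/mol. On the size of the gap, the blind forecast of 4.0 kcal/mol for the gap by which the methoxycarbonyl member would lie below the other, both barriers taken in electronic energy above the separated molecules at ωB97M-V/def2-TZVP//B3LYP-D3(BJ)/def2-SVP in the gas phase, came out 0.4 kcal/mol too large, which counts as a hit. I fix the figure for the rest of my reasoning: in the calculation, the barrier in electronic energy above the separated molecules at ωB97M-V/def2-TZVP//B3LYP-D3(BJ)/def2-SVP in the gas phase of the cyanomethyl member lies 3.6 kcal/mol above that of the methoxycarbonyl member.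

Now I go to the two transition states. The bond orders are of Wiberg's kind, in the IAO basis, at B3LYP-D3(BJ)/def2-SVP. The varied group stands on C1. The bond to ask about next is N6-C1. The share of its change in bond order that N6-C1 has made at the transition state of the methoxycarbonyl member, 22%, is smaller than that at the transition state of the cyanomethyl member, 29%. Then I turn to the other new bond, C5-C7. In the methoxycarbonyl member, C5-C7 is further along than N6-C1 at the transition state of the methoxycarbonyl member. Across the pair, the two members are about the same in the mean share of their change in bond order that the two forming bonds have made and the share of its change in bond order that C5-C7 has made, all at the transition state.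

How evenly do the two new bonds grow? The synchronicity at the transition state of the cyanomethyl member, 0.84, is larger than that at the transition state of the methoxycarbonyl member, 0.69. And where on the path do these saddle points sit? The transition state is early in both members.

Where does the step end? The reaction energy in electronic energy between the separate, relaxed molecules of the two sides at ωB97M-V/def2-TZVP//B3LYP-D3(BJ)/def2-SVP in the gas phase for the cyanomethyl member, -53.9 kcal/mol, is lower than that for the methoxycarbonyl member, -49.7 kcal/mol. One more pair of barriers closes my check: the barrier in electronic energy above the separated molecules at B3LYP-D3(BJ)/def2-SVP in the gas phase for the cyanomethyl member, 4.7 kcal/mol, is higher than that for the methoxycarbonyl member, -0.3 kcal/mol.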